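What could the forecaster see? It had the structures and the list of bonds that change, and no number of the calculation. The drawn reaction is `C/[CH:5]=[CH:8]\Cl.Clc1ccc([C:10](=[O:9])[O:6][OH:4])cc1>>C[C@@H:5]1[C@H:8](Cl)[O:4]1.Clc1ccc([C:10]([OH:9])=[O:6])cc1`.

As drawn, from left to right, this step is an epoxidation of an alkene by a peracid (the Prilezhaev reaction).

Partner A is `C/[CH:5]=[CH:8]\Cl`, which bears C5 and C8, and partner B is `[O:9]=[C:10]([O:6][OH:4])c1ccc(Cl)cc1`, which bears H4, O4, O6, O9 and C10. C5 and C8 are joined by the double bond, with the methyl group on C5 and the chlorine on C8. In the peracid, O4 carries H4 and is bonded to O6, and O6 is bonded to C10, which also bears the carbonyl oxygen O9 and the aryl ring. Across the arrow, C5-O4, C8-O4 and H4-O9 form, while O4-H4 and O4-O6 break. C5-C8 drops to a single bond, C10-O9 drops to a single bond and O6-C10 rises to a double bond.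

How high should the barrier be? The forecaster reasoned that the methyl group would raise the electron density of the double bond. It judged that the chlorine on C8 would partly counteract this. It expected the chlorine on the aryl ring to make the electrophilic oxygen slightly more reactive. The forecaster concluded with a single estimate of the electronic barrier.

What should the transition state look like? The forecaster expected O4 to lean toward C5, the carbon that it thought the richer in electrons. It guessed a length for C5-O4 on that ground. The forecaster pictured the proton on its way to O9, with the transfer incomplete, and it guessed a length for H4-O9 as well. The forecaster assumed that bond forming and bond breaking would have come equally far, and it concluded that the transition state would be central.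

Now the energies. The level is ωB97M-V/def2-TZVP//B3LYP-D3(BJ)/def2-SVP in the gas phase, the energies are given in electronic energy and a barrier is counted from the separated molecules, unless something else is named. Over the whole step, the calculation arrives at a reaction energy that comes to -51.8 kcal/mol between the separate, relaxed molecules of the two sides, in electronic energy at ωB97M-V/def2-TZVP//B3LYP-D3(BJ)/def2-SVP in the gas phase. For the climb itself, the barrier in electronic energy above the separated molecules in the gas phase, always with the saddle point and the minima on both sides as optimised at B3LYP-D3(BJ)/def2-SVP, comes to 13.1 kcal/mol at B3LYP-D3(BJ)/def2-SVP, 15.0 kcal/mol at B3LYP-D3(BJ)/def2-TZVP, 16.8 kcal/mol at PBE0-D3(BJ)/def2-SVP, 23.6 kcal/mol at ωB97X-D/def2-SVP and 25.0 kcal/mol at ωB97M-V/def2-TZVP. The blind forecast of 17.0 kcal/mol for the barrier in electronic energy above the separated molecules at ωB97M-V/def2-TZVP//B3LYP-D3(BJ)/def2-SVP in the gas phase was 8.0 kcal/mol too low.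

What does each partner pay on the way up? The electronic distortion energy of partner B at B3LYP-D3(BJ)/def2-SVP in the gas phase, 28.7 kcal/mol, is larger than that of partner A, 2.4 kcal/mol. Set against this cost stands an electronic interaction energy of -18.0 kcal/mol between the two distorted partners at the transition state at B3LYP-D3(BJ)/def2-SVP in the gas phase.

Which lengths does the saddle point have? The optimised structure has C5-O4 at 1.95 Å at the transition state. The forecast of 2.05 Å for C5-O4 was 0.10 Å too long, which counts as a hit. C8-O4 at the transition state, 2.20 Å, is longer than C5-O4, 1.95 Å.

The migrating hydrogen comes next. The computed geometry holds H4-O9 at 1.61 Å at the transition state. The forecast of 1.30 Å for H4-O9 was 0.31 Å too short. O4-H4 at the transition state, 1.02 Å, is shorter than H4-O9, 1.61 Å. The peroxide link runs from O4-O6 at 1.43 Å at the reactant end of the path to O4-O6 at 1.85 Å at the transition state.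

Which way do the electrons move? The gap from the HOMO of partner A to the LUMO of partner B at B3LYP-D3(BJ)/def2-SVP, 4.7 eV, is smaller than the gap from the HOMO of partner B to the LUMO of partner A at B3LYP-D3(BJ)/def2-SVP, 7.4 eV. Bond orders are Wiberg bond orders in the IAO basis and charges are IAO charges, at B3LYP-D3(BJ)/def2-SVP. Partner A has given up 0.34 e of charge at the transition state.

How far has each bond come? The bond order of C5-O4 at the transition state, 0.37, is larger than that of C8-O4, 0.26. C5-O4 has made 42% of its change in bond order at the transition state, and C8-O4 has made 27% of its change in bond order. On the peroxide link, O4-O6 has made 49% of its change in bond order. For the hydrogen, O4-H4 has made 10% of its change in bond order, and H4-O9 has made 11% of its change in bond order. The several forming and breaking bonds have made 28% of their change in bond order on average. The blind forecast that the transition state would be central does not hold: the transition state is early.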